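`N#CC[N:4]=[N+:7]=[N-:3].c1cncc([C:5]#[CH:1])c1`

A cyanomethyl group sits on N4 of the azide and a pyridine ring on C5 of the alkyne: `N#CC[N:4]=[N+:7]=[N-:3].c1cncc([C:5]#[CH:1])c1>>N#CC[n:4]1[n:7][n:3][cH:1][c:5]1-c1cccnc1`. The step drawn here, read from left to right, is a 1,3-dipolar cycloaddition of an azide to an alkyne. The left side holds two molecules. The azide `N#CC[N:4]=[N+:7]=[N-:3]` has a chain of three nitrogen atoms, N4, N7 and N3, with N7 in the middle. As drawn, N7 carries a formal positive charge and N3 a formal negative charge, and N4 is bonded to the methylene carbon of the cyanomethyl group. The alkyne `[CH:1]#[C:5]c1cccnc1` has C5 and C1 joined by a triple bond. C1 is the terminal carbon and carries one hydrogen atom. C5 is attached to a carbon of the pyridine ring, and one ring carbon separates that position from the ring nitrogen. The right side holds one molecule, `N#CC[n:4]1[n:7][n:3][cH:1][c:5]1-c1cccnc1`, with a five-membered ring of three nitrogen atoms and two carbon atoms and no formal charges. New on the product side are N4-C5 and N3-C1, which close the ring, with N7 between N4 and N3 and with C5 bonded to C1. No link between two atoms is gone. In the product, the cyanomethyl group on N4 and the pyridine ring on C5 stand on neighbouring ring atoms. Reaction energies are differences between the separate, relaxed molecules of the two sides; electronic energies in the gas phase are used throughout; one set of geometries, optimised at B3LYP-D3(BJ)/def2-SVP, serves both levels. At B3LYP-D3(BJ)/def2-SVP this step's reaction energy is -73.4 kcal/mol; at B3LYP-D3(BJ)/def2-TZVP it is -65.2 kcal/mol; that is a shift of +8.2 kcal/mol. Among the 427 steps counted for this class, shifts run from +7.1 kcal/mol to +9.3 kcal/mol in eight cases of ten, with a median of +8.2 kcal/mol; this step is among those counted and lies inside that span. With a further step of this class in hand, add 8.2 kcal/mol to the value at B3LYP-D3(BJ)/def2-SVP, and the result estimates its reaction energy at B3LYP-D3(BJ)/def2-TZVP, with a margin of 1.1 kcal/mol, that span's farthest reach from its median; such a margin covers the move from one level to the other and says nothing of the error left at the second. On this step -73.4 kcal/mol plus 8.2 kcal/mol gives -65.2 kcal/mol, which is the value computed at B3LYP-D3(BJ)/def2-TZVP to the tenth.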